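How high is the barrier of this step, and how does that height depend on where the count starts and on the level of theory?

In `COC[N:2]=[N+:7]=[N-:1].C[C:9](C=O)=[CH2:3]>>COC[N:2]1[N:7]=[N:1][C@:9](C)(C=O)[CH2:3]1`, N2 carries the methoxymethyl group, N7 is the middle nitrogen of the azide and N1 is its terminal nitrogen. C9 carries a methyl group and the aldehyde group, while C3 is the unsubstituted methylene end of the double bond. The step drawn here, read from left to right, is a 1,3-dipolar cycloaddition of an azide to an alkene. The bonds N2-C3 and N1-C9 form, and C3-C9 and N2-N7 each drop to a single bond. The drawn product holds a ring of five atoms: N2, N7, N1, C9 and C3. The transition state is the s-cis one: the non-reacting carbonyl group on C9 has its oxygen on the same side of its bond to C9 as the double bond C3-C9.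

The forecaster reasoned that the filled orbital of the azide would meet the empty orbital of the unsaturated aldehyde, and that the terminal nitrogen N1 should prefer to attack C3 (probably a mistake, as the nucleophilic end of an azide is the substituted nitrogen, here N2). Bonding N1 to the substituted carbon C9 was therefore expected to make this path less favourable and to push the barrier upward. The forecaster thought that the methyl group on C9 would add to that cost. The forecaster reasoned that two sigma bonds in place of two pi bonds should make the step clearly exothermic, and that the quaternary centre at C9 should temper the gain.

Unless something else is named, barriers are counted from the separated molecules and given in electronic energy, in the gas phase, at ωB97M-V/def2-TZVP//B3LYP-D3(BJ)/def2-SVP. For this step the calculation gives a barrier of 17.8 kcal/mol at ωB97M-V/def2-TZVP//B3LYP-D3(BJ)/def2-SVP in the gas phase, in electronic energy, above the separated molecules. The blind forecast of 26.5 kcal/mol for the barrier in electronic energy above the separated molecules at ωB97M-V/def2-TZVP//B3LYP-D3(BJ)/def2-SVP in the gas phase proved 8.7 kcal/mol too high.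

The second possible zero is the complex that the two partners form. From this start the same saddle point has a barrier of 19.4 kcal/mol at ωB97M-V/def2-TZVP//B3LYP-D3(BJ)/def2-SVP in the gas phase, in electronic energy, above the complex of the two partners. Counted from the complex of the two partners the barrier in electronic energy at B3LYP-D3(BJ)/def2-SVP in the gas phase is 4.2 kcal/mol higher than counted from the separated molecules. Keep basis-set superposition in mind: with a double-zeta basis, partners that sit close use each other's basis functions, so the complex and the saddle point both come out a few kcal/mol too low relative to the separated molecules.

Now the level of theory. Keeping the structures of the saddle point and of the minima on both sides as B3LYP-D3(BJ)/def2-SVP gave them, the barrier in electronic energy above the separated molecules in the gas phase is 10.5 kcal/mol at B3LYP-D3(BJ)/def2-SVP, 10.3 kcal/mol at B3LYP-D3(BJ)/6-31G(d), 16.5 kcal/mol at M06-2X/6-311+G(d,p), 10.0 kcal/mol at PBE0-D3(BJ)/def2-SVP and 17.8 kcal/mol at ωB97M-V/def2-TZVP. Shift by shift, with B3LYP-D3(BJ)/def2-SVP as the reference, B3LYP-D3(BJ)/6-31G(d)//B3LYP-D3(BJ)/def2-SVP moves the barrier, counted from the separated molecules, by no more than 0.2 kcal/mol, in electronic energy in the gas phase: the two values count as about the same. Likewise, with B3LYP-D3(BJ)/def2-SVP as the reference, PBE0-D3(BJ)/def2-SVP//B3LYP-D3(BJ)/def2-SVP moves the barrier, counted from the separated molecules, by no more than 0.5 kcal/mol, in electronic energy in the gas phase: the two values count as about the same. A third comparison completes the set: with B3LYP-D3(BJ)/def2-SVP as the reference, M06-2X/6-311+G(d,p)//B3LYP-D3(BJ)/def2-SVP gives a barrier, counted from the separated molecules, that is 6.0 kcal/mol higher, in electronic energy in the gas phase.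

It remains to see where the step leads. The path ends with a -24.6 kcal/mol reaction energy at ωB97M-V/def2-TZVP//B3LYP-D3(BJ)/def2-SVP in the gas phase, in electronic energy, between the minima at the two ends of the path. The structures' own level shows a -19.6 kcal/mol reaction energy at B3LYP-D3(BJ)/def2-SVP in the gas phase, in electronic energy, between the minima at the two ends of the path. The two sides have a -27.8 kcal/mol reaction energy at ωB97M-V/def2-TZVP//B3LYP-D3(BJ)/def2-SVP in the gas phase, in electronic energy, between the separate, relaxed molecules of the two sides. The blind forecast of -22.0 kcal/mol for the reaction energy in electronic energy between the separate, relaxed molecules of the two sides at ωB97M-V/def2-TZVP//B3LYP-D3(BJ)/def2-SVP in the gas phase proved 5.8 kcal/mol too high.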